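The reactant `C[S@@:5](=[O:4])[S:2][CH2:6]c1cccc(Cl)c1` holds two neighbouring sulfur atoms. S5 bears a methyl group and the doubly bonded oxygen O4, and it is singly bonded to S2. S2 is bonded in turn to C6, a methylene carbon that carries the hydrogen H6 and a benzene ring with a chlorine in the meta position. O4 on S5 and H6 on C6 are therefore linked through the chain of S5, S2 and C6. The step as drawn is `C[S@@:5](=[O:4])[S:2][CH2:6]c1cccc(Cl)c1>>C[S:5][OH:4].Clc1cccc([CH:6]=[S:2])c1`. The step drawn here, read from left to right, is a syn elimination of a thiosulfinate over five centres, giving a thiocarbonyl compound and a sulfenic acid.

Reading the two sides against each other, H6-O4 forms, while H6-C6 and S2-S5 break: one bond forms and two break. C6-S2 rises to a double bond in the thiocarbonyl compound `[S:2]=[CH:6]c1cccc(Cl)c1`, and S5-O4 drops to a single bond in the sulfenic acid `C[S:5][OH:4]`. At the transition state the reacting atoms H6, C6, S2, S5 and O4 form a ring of five atoms. The drawing leaves open the course of these changes along the path and the height of the climb.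

To follow the path, the level is B3LYP-D3(BJ)/def2-SVP in the gas phase and the energies are given in electronic energy, unless something else is named; a barrier is counted from the minimum at the reactant end of the path. Bond orders are Wiberg bond orders in the IAO basis. The atoms to watch are H6 with its two partners, C6 and O4, and the pair S2 and S5. At 2% of the stretch of the path in which the bonds change the electronic energy at B3LYP-D3(BJ)/def2-SVP in the gas phase is 3.3 kcal/mol above the minimum at the reactant end of the path, with H6-O4 at 1.95 Å (bond order 0.06), H6-C6 at 1.11 Å (0.87), S2-S5 at 2.31 Å (0.69).

Where does the transition state lie? The transition state comes at 49% of the stretch of the path in which the bonds change. How far have the bond changes come at that place? Judged by how far the bond changes have come at the transition state, 51% on average (under 40% early, over 60% late), the transition state is central; the per cent of the stretch says where it lies on the way, which is another measure. How high is the barrier? The calculation gives a 14.6 kcal/mol barrier in electronic energy above the minimum at the reactant end of the path at B3LYP-D3(BJ)/def2-SVP in the gas phase. Beside it stands a 25.3 kcal/mol barrier in electronic energy above the minimum at the reactant end of the path at ωB97M-V/def2-TZVP//B3LYP-D3(BJ)/def2-SVP in the gas phase.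

Do the two bonds at H6 change together or one after the other? Along the path H6-C6 and H6-O4 change together. And which of the two has come further at the transition state? At the transition state, H6-C6 and H6-O4 are about equally far along. Where does S2-S5 reach the midpoint of its change? S2-S5 reaches half of its change at 50% of the stretch of the path in which the bonds change. The path has a single stage.

One more point remains to be read, again through H6-O4, H6-C6 and S2-S5. At 99% of the stretch of the path in which the bonds change the electronic energy at B3LYP-D3(BJ)/def2-SVP in the gas phase is 5.7 kcal/mol above the minimum at the reactant end of the path, with H6-O4 at 0.99 Å (bond order 0.79), H6-C6 at 1.97 Å (0.07), S2-S5 at 2.84 Å (0.17). The whole step comes with a reaction energy of 4.7 kcal/mol in electronic energy between the minima at the two ends of the path at B3LYP-D3(BJ)/def2-SVP in the gas phase. A basis as small as def2-SVP describes oxidised sulfur poorly. B3LYP-D3(BJ)/def2-SVP puts this step's reaction energy too low: on the same geometries ωB97M-V/def2-TZVP gives +15.9 kcal/mol.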